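Start with what sits around the reacting atoms in `C[CH:6](C)[NH:7][N:1]=[CH2:5]`. C6 is the central carbon of an isopropyl group: it carries two methyl groups, the hydrogen H6 and the nitrogen N7. N7 bears a hydrogen of its own and is joined to N1. N1 is doubly bonded to C5, a terminal methylene carbon with nothing on it but hydrogens. In the product `C[C-:6](C)/[NH+:7]=[N:1]\[CH3:5]` the former H6 sits on C5 and is gone from C6. C6-H6 breaks and C5-H6 forms. As drawn, C6 ends with a formal negative charge, N7 with a formal positive charge, the double bond now lies between N7 and N1, and C5 has become a methyl group. No carbonyl group and no aryl group is attached anywhere.

From these structures the forecaster reasoned that the product, with its separated charges and no solvent around it, should lie high above the neutral starting material. It thought that the two methyl groups on C6 would make a negative charge there worse. The forecaster argued that giving up the double bond at C5 would add to the cost, and that the bent route of the hydrogen would add further. A very high barrier was therefore expected. The forecaster concluded that such a costly step should have a late transition state. It reasoned that C6-H6 would have to stretch before H6 could settle on C5, so that C6-H6 should change before C5-H6. The forecaster pictured a single hydrogen transfer in one stage.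

Now follow the hydrogen along the computed path. Two conventions are needed for that: unless something else is named, an energy here is an electronic energy at B3LYP-D3(BJ)/def2-SVP in the gas phase, and a barrier is counted from the minimum at the reactant end of the path, and bond orders are Wiberg bond orders in the IAO basis.

The place to look is H6 and its distance to each of the two carbons. Near the reactant end, at 2% of the stretch of the path in which the bonds change the electronic energy at B3LYP-D3(BJ)/def2-SVP in the gas phase is 15.6 kcal/mol above the minimum at the reactant end of the path, with C5-H6 at 2.01 Å (bond order 0.06), C6-H6 at 1.12 Å (0.87).

What does the top of the path cost? The calculation finds a barrier of 46.5 kcal/mol in electronic energy above the minimum at the reactant end of the path at B3LYP-D3(BJ)/def2-SVP in the gas phase. On the same geometries, a second method returns a barrier of 49.7 kcal/mol in electronic energy above the minimum at the reactant end of the path at ωB97M-V/def2-TZVP//B3LYP-D3(BJ)/def2-SVP in the gas phase. Regarding that height, the blind forecast of 62.0 kcal/mol for the barrier in electronic energy above the minimum at the reactant end of the path at B3LYP-D3(BJ)/def2-SVP in the gas phase came out 15.5 kcal/mol too high.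

Where on the path does this top lie? The blind forecast that the transition state would be late does not hold: judged by how far the bond changes have come, the transition state is central.

Which of the two bonds to H6 moves ahead of the other? As to the sequence, the forecast that C6-H6 would change before C5-H6 along the path does not hold: along the path C6-H6 and C5-H6 change together.

The course of the whole transfer is the next question. The forecast that the path would run in one stage holds: along the path the bonds change in one stage.

Finally, look at H6 once more at the product end, where it belongs to the new methyl group on N1 and C6 keeps only its two methyl groups and N7: at 97% of the stretch of the path in which the bonds change the electronic energy at B3LYP-D3(BJ)/def2-SVP in the gas phase is 35.0 kcal/mol above the minimum at the reactant end of the path, with C5-H6 at 1.13 Å (bond order 0.89), C6-H6 at 2.15 Å (0.07).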